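`N#CC[C:7](CC#N)=[S+:6][O-:4].c1coc([C:1]#[CH:5])n1>>N#CC[C:7]1(CC#N)[S:6][O:4][C:1](c2ncco2)=[CH:5]1`

`C[C:7](C)=[S+:6][O-:4].c1coc([C:1]#[CH:5])n1>>C[C:7]1(C)[S:6][O:4][C:1](c2ncco2)=[CH:5]1`

The pair shown is made of two reactions of a single class: from left to right as drawn, a 1,3-dipolar cycloaddition of a sulfine (a thiocarbonyl oxide) to an alkyne each time.

The two structures differ at one place: the two groups on C7 are cyanomethyl groups in the cyanomethyl member and methyl groups in the methyl member. On the left-hand side of each reaction stand two molecules. One is the sulfine, in which C7 is double-bonded to S6 and S6 is bonded to O4, with a formal positive charge on S6 and a formal negative charge on O4. The other is the alkyne, in which C1 and C5 share a triple bond; C5 carries a hydrogen, and C1 carries an oxazole ring through the ring carbon that stands between its oxygen and its nitrogen. On the right-hand side stands one neutral molecule with a ring of five atoms: C7, S6, O4, C1 and C5. That ring has two bonds absent from the left-hand side: C7-C5 forms and O4-C1 forms. C7-S6 drops to a single bond, C5-C1 drops to a double bond, and the two formal charges are gone. In both members the changed groups stand directly on C7, an atom whose bonds change, on the left-hand side and on the right-hand side alike. In the cyanomethyl member the methylene carbon of each group is the atom bonded to C7, and the cyano group lies on that methylene carbon, its carbon two bonds from C7.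

Reaction energies are ranked with their signs, the more negative being the lower, and not ranked at 1.0 kcal/mol or less apart; structures are not part of the comparison: reactants and products are those of B3LYP-D3(BJ)/def2-SVP, and so are the harmonic frequencies; a reaction energy is, for both members, the difference between the separate, relaxed molecules of the two sides, left-hand side subtracted from right-hand side; the level B3LYP-D3(BJ)/def2-SVP and the gas phase are common to the four reaction energies; free energy is meant at 298.15 K, with each molecule as an ideal gas at 1 atm; where two molecules become one, the free motion of two is traded for vibration in one, and the entropy so lost puts the reaction energy in free energy above the electronic one.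

For the reaction energy in electronic energy the calculation returns -66.7 kcal/mol for the cyanomethyl member and -60.9 kcal/mol for the methyl member: the cyanomethyl member is lower in reaction energy by 5.8 kcal/mol.

Taken in free energy, the reaction energy is -49.4 kcal/mol in the cyanomethyl member's case and -43.9 kcal/mol in the methyl member's, so that the cyanomethyl member lies 5.5 kcal/mol lower.

Run the methyl member's reaction forwards and the cyanomethyl member's backwards, on paper: the energy of that exchange is the methyl member's reaction energy less the cyanomethyl member's.

As the kind of energy changes, the cyanomethyl member's reaction energy shifts by +17.3 kcal/mol, the methyl member's by +17.0 kcal/mol; the difference between the two changes by 0.3 kcal/mol, from +5.8 kcal/mol to +5.5 kcal/mol.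

From 461 reactions of this class 566 pairs were formed and counted: one reaction energy shifts by 17.2 kcal/mol and a pair's difference by 0.6 kcal/mol (median sizes); in eight pairs out of ten the difference changes by 1.0 kcal/mol at most; for the 435 pairs that can be ranked in electronic energy, the ranking in free energy is the same in 403, reversed in none and too close to call in 32; this pair is part of that count.

Looking ahead to the next pair of this class, the difference in free energy can be put equal to the one in electronic energy, a rule that is off by 1.0 kcal/mol or less eight times out of ten; the ranking is kept in 403 of 435 ranked pairs; one reaction energy alone shifts by 17.2 kcal/mol in the median, at least double the 0.6 kcal/mol of a difference; whether the harmonic treatment is right in itself, these counts do not say.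

Held against that rule, this pair's difference changes by 0.3 kcal/mol, within the rule's 1.0 kcal/mol; in electronic energy as in free energy, the lower reaction energy belongs to the cyanomethyl member.

How often such an estimate holds was counted on some computed cases of the class; for further cases it may hold less often.

A basis as small as def2-SVP describes oxidised sulfur poorly. The electronic reaction energies are better taken from ωB97M-V/def2-TZVP, which on the same geometries gives -56.3 kcal/mol for the cyanomethyl member and -50.3 kcal/mol for the methyl member.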